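The first thing anyone seeing the structures takes in is the five-membered ring on the left of `CC(C)(C)c1ccc(-[c:3]2[n:7][s:6][c:8](=O)[o:5]2)s1>>CC(C)(C)c1ccc([C:3]#[N+:7][S-:6])s1.O=[C:8]=[O:5]`. That ring holds C3, N7, S6, C8 and O5, with a carbonyl oxygen on C8 and a substituted thiophene on C3. The two bonds that break are C3-O5 and S6-C8, and no new bond forms as drawn. On the right stand a chain of C3, N7 and S6, with a triple bond between C3 and N7, and carbon dioxide, built from C8, O5 and the carbonyl oxygen.

As drawn, from left to right, this step is a loss of carbon dioxide from a 1,3,4-oxathiazol-2-one to a nitrile sulfide.

The forecaster reasoned that the ring would have some delocalization to give up and that two sigma bonds would have to stretch at once. It judged that the cost should stay within bounds because stable closed-shell pieces would be forming. The forecaster judged S6-C8 to be the longer and weaker of the two ring bonds. It reasoned that sulfur would tolerate the developing negative charge on S6 and that two oxygens would support C8 on the way to carbon dioxide. The forecaster expected S6-C8 to be stretched far beyond a normal bond at the transition state. The forecaster thought C3-O5 shorter and stronger, and it expected this bond to stretch less. It reasoned that the thienyl group would assist this cleavage by donating into C3 as the triple bond to N7 developed. The forecaster pictured both ring bonds considerably elongated at the saddle point, while it thought the triple bond and the linear carbon dioxide would be only partly developed. It concluded that the transition state would be central.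

Energy is the place to begin. Barriers are counted from the minimum at the reactant end of the path; unless something else is named they are given in electronic energy, in the gas phase, at ωB97M-V/def2-TZVP//B3LYP-D3(BJ)/def2-SVP. The step as drawn carries a reaction energy of 17.6 kcal/mol in electronic energy between the minima at the two ends of the path at ωB97M-V/def2-TZVP//B3LYP-D3(BJ)/def2-SVP in the gas phase. The saddle point between the two ends has a single imaginary frequency of 417i cm-1. In the calculation the step faces a 41.4 kcal/mol barrier in electronic energy above the minimum at the reactant end of the path at ωB97M-V/def2-TZVP//B3LYP-D3(BJ)/def2-SVP in the gas phase. The blind forecast of 33.0 kcal/mol for the barrier in electronic energy above the minimum at the reactant end of the path at ωB97M-V/def2-TZVP//B3LYP-D3(BJ)/def2-SVP in the gas phase came out 8.4 kcal/mol too low.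

Geometry is the second question. The optimised structures have C3-O5 at 1.37 Å at the reactant end of the path and C3-O5 at 2.05 Å at the transition state. The forecast of 1.88 Å for C3-O5 came out 0.17 Å too short. The sulfur-carbon ring bond is the other length to look at. Here the structures have S6-C8 at 1.79 Å at the reactant end of the path and S6-C8 at 2.18 Å at the transition state. The forecast of 2.35 Å for S6-C8 came out 0.17 Å too long.

The motion across the saddle point involves both ring bonds: of the stretching of the two breaking bonds in the imaginary mode, C3-O5 makes up 60%, and of the stretching of the two breaking bonds in the imaginary mode, S6-C8 makes up 40%. Along the path the bonds change in one stage.

There remains the look of the transition state. Charges are IAO charges and bond orders are Wiberg bond orders in the IAO basis, at B3LYP-D3(BJ)/def2-SVP. On the unit departing as carbon dioxide, the calculation has C8 with a charge of 0.37 e at the reactant end of the path and C8 with a charge of 0.51 e at the transition state. The ring oxygen of that unit has O5 with a charge of -0.30 e at the reactant end of the path and O5 with a charge of -0.43 e at the transition state. The two ring bonds have a bond order of 0.27 for C3-O5 and a bond order of 0.53 for S6-C8. Beside these stand a bond order of 2.19 for C3-N7 and a bond order of 1.54 for C8-O5. C3-O5 stands at 74% of its change in bond order, and S6-C8 stands at 49% of its change in bond order. The two breaking bonds have made 61% of their change in bond order on average, with a synchronicity of 0.80 at the transition state. Along the path S6-C8 lags behind C3-O5. The blind forecast that the transition state would be central does not hold: the transition state is late.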